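At the reactant end of the path the bonds all stand as drawn on the left side of this reaction: `c1csc([C:4]#[N+:5][O-:9])c1.C[C:6]1=[CH:8]CCC1=O>>C[C@:6]12C(=O)CC[C@H:8]1[O:9][N:5]=[C:4]2c1cccs1`. As drawn, from left to right, this step is a 1,3-dipolar cycloaddition of a nitrile oxide to an alkene. The nitrile oxide carries a thiophene ring on C4. C4 is triple-bonded to N5, N5 bears a positive formal charge, and O9, bonded to N5, bears a negative one. Its partner is a five-membered ring ketone. That ring holds one carbon-carbon double bond, C6-C8. C6 bears a methyl group and is bonded to the carbonyl carbon; C8 bears one hydrogen and is bonded to a methylene group of the ring.

The labels on the two sides of the arrow say which atoms meet. Two bonds form, C4-C6 and O9-C8. The product as drawn holds a new ring of five atoms, C4, N5, O9, C8 and C6, and this ring shares C6-C8 with the ketone ring. C6-C8 drops to a single bond. C4-N5 stands as a double bond in the product. C6 has four carbon neighbours there: the methyl carbon, the carbonyl carbon, C8 and C4. The thiophene ring stays on C4, and the carbonyl group stays on its ring. The drawing leaves open how high the path climbs and how the two new bonds share the change between them.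

What follows is electronic energy at B3LYP-D3(BJ)/def2-SVP in the gas phase, with each barrier counted from the complex of the two partners, wherever nothing else is named. Throughout, the bond orders are of Wiberg's kind, in the IAO basis. The pairs to watch are C4 with C6 and O9 with C8: once 24% of the stretch of the path in which the bonds change lies behind, the electronic energy at B3LYP-D3(BJ)/def2-SVP in the gas phase has come to 15.6 kcal/mol above the complex of the two partners; C4-C6 measures 2.41 Å (bond order 0.13), O9-C8 measures 2.27 Å (0.17).

Where along this stretch does the transition state lie? 39% of the stretch of the path in which the bonds change lies before the transition state. This saddle point carries a 17.4 kcal/mol barrier above the complex of the two partners, in electronic energy at B3LYP-D3(BJ)/def2-SVP in the gas phase, beside a 19.3 kcal/mol barrier above the complex of the two partners, in electronic energy at ωB97M-V/def2-TZVP//B3LYP-D3(BJ)/def2-SVP in the gas phase.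

Do the two new bonds change together or one after the other? Along the path O9-C8 and C4-C6 change together.

Back to C4-C6 and O9-C8: once 49% of the stretch of the path in which the bonds change lies behind, the electronic energy at B3LYP-D3(BJ)/def2-SVP in the gas phase has come to 16.3 kcal/mol above the complex of the two partners; C4-C6 measures 2.13 Å (bond order 0.39), O9-C8 measures 2.03 Å (0.41).

Next, from the point at 49% of that stretch the energy has 44.4 kcal/mol yet to fall to the minimum at the product end of the path. The calculation gives a reaction energy that comes to -28.1 kcal/mol between the minima at the two ends of the path, in electronic energy at B3LYP-D3(BJ)/def2-SVP in the gas phase. With the geometries unchanged, a better level, ωB97M-V/def2-TZVP, gives this step a reaction energy of -37.7 kcal/mol.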